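Note to self, read the drawing before touching any energy: `[CH:4]#[CH:8].FC(F)(F)c1ccc([S:7][OH:2])cc1>>FC(F)(F)c1ccc([S@@:7]([CH:8]=[CH2:4])=[O:2])cc1`. S7 carries two things as drawn, the aryl ring and O2, and O2 carries H2. On that ring the trifluoromethyl group stands para to S7. On the other molecule, C4 and C8 each bear a single hydrogen besides the triple bond between them, with a substituent on neither end. That small partner is plain ethyne; the larger one is a sulfenic acid, para-trifluoromethylbenzenesulfenic acid.

Now the changes. H2 leaves O2 as O2-H2 breaks and goes to C4, where C4-H2 forms. S7 goes to the other alkyne carbon, and C8-S7 forms. C4-C8 drops from a triple to a double bond. What is new in the product, a vinyl sulfoxide: C4 is now a methylene end, O2 keeps its place on sulfur with the sulfur-oxygen bond drawn double, and S7, bearing the vinyl group, is drawn as a stereocentre.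

For this reaction's class there is a card (the numbers of one class's reactions, counted together), made from 37 reactions that we computed ourselves; as drawn, each is a syn addition of a sulfenic acid to an alkyne over five centres, giving the vinyl sulfoxide; these reactions all pair ethyne with a sulfenic acid, or a terminal alkyne with methanesulfenic acid or another sulfenic acid; they have 10 to 16 non-hydrogen atoms in all. From member to member of the card the group on the triple bond and the group on the sulfur of a sulfenic acid change. A barrier counts from the separated molecules; all energies are electronic, at ωB97M-V/def2-TZVP//B3LYP-D3(BJ)/def2-SVP in the gas phase. Eight of ten barriers of the card lie between 11.6 kcal/mol and 16.1 kcal/mol; the median is 13.1 kcal/mol. Estimating each member by the median of all the others gives a mean absolute error of 1.6 kcal/mol, and 73% of the members come out within two kcal/mol. For this reaction, left out of the count, the card says 13.0 kcal/mol. This reaction's barrier from the calculation itself is 13.9 kcal/mol. The range of eight in ten of the card's barriers has this one inside it. At 0.9 kcal/mol too low, the estimate's miss is smaller than the card's mean error of 1.6 kcal/mol. At the saddle point, for C4-H2 the card's middle eight tenths run from 1.38 Å to 1.49 Å, the card's estimate is 1.44 Å, the calculated length 1.44 Å; for C8-S7 the card's middle eight tenths run from 2.36 Å to 2.46 Å, the card's estimate is 2.40 Å, the calculated length 2.37 Å; for O2-H2 the card's middle eight tenths run from 1.13 Å to 1.21 Å, the card's estimate is 1.17 Å, the calculated length 1.17 Å.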